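The left side of `COC(=O)[N-:8][N+:3](C)=[CH2:7].COC(=O)OC[C:2]#[CH:4]>>COC(=O)OC[C:2]1=[CH:4][CH2:7][N:3](C)[N:8]1C(=O)OC` holds two partners. In the partner with two nitrogens, N3 carries a methyl group, a formal positive charge and a double bond to the methylene end C7. N8, next to it, carries a formal negative charge and a methoxycarbonyl group. The other partner has a triple bond between C2 and C4: C4 bears a hydrogen, and C2 bears a methylene group linked to the carbonate. The step drawn here, read from left to right, is a 1,3-dipolar cycloaddition of an azomethine imine to an alkyne. C7-C4 forms and N8-C2 forms, while C7-N3 drops to a single bond and C4-C2 drops to a double bond. The product holds a five-membered ring.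

The forecaster reasoned that the carbamate on N8 spreads the negative charge and stabilises the dipole, which should raise the barrier. It judged the alkyne only weakly activated by its remote carbonate. The forecaster expected a moderate frontier orbital gap. For the overall energy, the forecaster reasoned that a pi bond of the alkyne and the formal pi bond of the dipole are traded for two new sigma bonds, and it expected the loss of charge separation to favour the product.

The level is ωB97M-V/def2-TZVP//B3LYP-D3(BJ)/def2-SVP in the gas phase, the energies are given in electronic energy and a barrier is counted from the separated molecules, unless something else is named. The calculation finds a barrier of 5.3 kcal/mol above the separated molecules, in electronic energy at ωB97M-V/def2-TZVP//B3LYP-D3(BJ)/def2-SVP in the gas phase. On the height of the saddle point, the blind forecast of 22.0 kcal/mol for the barrier in electronic energy above the separated molecules at ωB97M-V/def2-TZVP//B3LYP-D3(BJ)/def2-SVP in the gas phase lies 16.7 kcal/mol over the calculated value. The next kind of energy brings a barrier of 6.2 kcal/mol above the separated molecules, in electronic energy with zero-point energy at ωB97M-V/def2-TZVP//B3LYP-D3(BJ)/def2-SVP in the gas phase. Enthalpy then gives a barrier of 5.9 kcal/mol above the separated molecules, in enthalpy at ωB97M-V/def2-TZVP//B3LYP-D3(BJ)/def2-SVP in the gas phase. The free energy stands at a barrier of 18.7 kcal/mol above the separated molecules, in free energy (harmonic, 1 atm) at ωB97M-V/def2-TZVP//B3LYP-D3(BJ)/def2-SVP in the gas phase. A separate treatment of the low modes brings a barrier of 20.0 kcal/mol above the separated molecules, in free energy (low modes after Grimme, 1 atm) at ωB97M-V/def2-TZVP//B3LYP-D3(BJ)/def2-SVP in the gas phase. The standard state of a free energy says at which pressure or concentration each species is counted, and a dissolved species is referred to a fixed molar concentration. On that molar scale the harmonic treatment yields a barrier of 16.8 kcal/mol above the separated molecules, in free energy (harmonic, 1 M) at ωB97M-V/def2-TZVP//B3LYP-D3(BJ)/def2-SVP in the gas phase. With the low modes treated as before, the figure is a barrier of 18.1 kcal/mol above the separated molecules, in free energy (low modes after Grimme, 1 M) at ωB97M-V/def2-TZVP//B3LYP-D3(BJ)/def2-SVP in the gas phase.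

So far every count starts at the separated molecules. The second starting point is the complex of the two partners. This zero yields a barrier of 14.7 kcal/mol above the complex of the two partners, in electronic energy at ωB97M-V/def2-TZVP//B3LYP-D3(BJ)/def2-SVP in the gas phase. The matching free-energy value is a barrier of 15.6 kcal/mol above the complex of the two partners, in free energy (harmonic, 1 M) at ωB97M-V/def2-TZVP//B3LYP-D3(BJ)/def2-SVP in the gas phase.

The step carries a reaction energy of -66.3 kcal/mol between the separate, relaxed molecules of the two sides, in electronic energy at ωB97M-V/def2-TZVP//B3LYP-D3(BJ)/def2-SVP in the gas phase. The blind forecast of -45.0 kcal/mol for the reaction energy in electronic energy between the separate, relaxed molecules of the two sides at ωB97M-V/def2-TZVP//B3LYP-D3(BJ)/def2-SVP in the gas phase lies 21.3 kcal/mol over the calculated value. The path itself has a reaction energy of -54.9 kcal/mol between the minima at the two ends of the path, in electronic energy at ωB97M-V/def2-TZVP//B3LYP-D3(BJ)/def2-SVP in the gas phase.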